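I start with what is drawn. The first molecule is `C=C/[CH:3]=[N+:1](/C)[O-:4]`. C3 carries a vinyl group, N1 carries a methyl group and the formal positive charge, O4 carries the negative one. The second molecule is `NC(=O)[CH:8]=[CH2:7]`. C8 bears the primary amide group, and C7 is an unsubstituted methylene end.

Now the bonds. C3-C8 forms. O4-C7 forms. The C3-N1 bond drops to a single bond, and so does C8-C7. The product is `C=C[C@@H]1[C@H](C(N)=O)CON1C`, with the vinyl group and the amide group on neighbouring ring carbons. At the saddle point the reacting atoms make a ring of five, in the exo shape, with the amide carbonyl group s-trans to the reacting C8-C7 double bond.

How high is the climb? The forecaster reasoned that the amide group on the alkene should ease the addition relative to a plain alkene. It thought that the vinyl group would steady the starting dipole through conjugation, and that this should push the barrier up slightly. For the reaction energy, the forecaster argued that trading two pi bonds for two sigma bonds should pay off clearly. It expected the new ring to cost almost nothing. It also reasoned that the conjugation lost on both partners would take something back.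

I need a convention before any number: what follows is electronic energy at ωB97M-V/def2-TZVP on geometries from B3LYP-D3(BJ)/def2-SVP in the gas phase wherever nothing else is named, with each barrier counted from the separated molecules. With that fixed, I find a 12.4 kcal/mol barrier in electronic energy above the separated molecules at ωB97M-V/def2-TZVP//B3LYP-D3(BJ)/def2-SVP in the gas phase. On the climb, the blind forecast of 14.0 kcal/mol for the barrier in electronic energy above the separated molecules at ωB97M-V/def2-TZVP//B3LYP-D3(BJ)/def2-SVP in the gas phase came out 1.6 kcal/mol too high, which counts as a hit. The other side of the path comes next. The blind forecast of -27.0 kcal/mol for the reaction energy in electronic energy between the separate, relaxed molecules of the two sides at ωB97M-V/def2-TZVP//B3LYP-D3(BJ)/def2-SVP in the gas phase came out 3.4 kcal/mol too high.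

From where do I count? I try a second starting point. The same saddle point then stands for a 19.7 kcal/mol barrier in electronic energy above the complex of the two partners at ωB97M-V/def2-TZVP//B3LYP-D3(BJ)/def2-SVP in the gas phase. For the geometry's own level I note that counted from the complex of the two partners the barrier in electronic energy at B3LYP-D3(BJ)/def2-SVP in the gas phase is 9.3 kcal/mol higher than counted from the separated molecules. Keep basis-set superposition in mind: with a double-zeta basis, partners that sit close use each other's basis functions, so the complex and the saddle point both come out a few kcal/mol too low relative to the separated molecules.

Last, the level of theory. I change nothing in the structures and ask each method in turn: keeping the structures of the saddle point and of the minima on both sides as B3LYP-D3(BJ)/def2-SVP gave them, the barrier in electronic energy above the separated molecules in the gas phase is 9.0 kcal/mol at B3LYP-D3(BJ)/def2-SVP, 10.9 kcal/mol at M06-2X/6-311+G(d,p), 12.8 kcal/mol at M06-2X/def2-TZVP, 7.4 kcal/mol at PBE0-D3(BJ)/def2-SVP and 12.4 kcal/mol at ωB97M-V/def2-TZVP.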